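`[CH:1]#[N+:4][NH-:5].CN(C)[C:8]#[N:6]`

Five atoms make up the ring in which the bonds change at the saddle point: C1, N4, N5, C8 and N6. Which molecules bring them there? The reaction as drawn is `[CH:1]#[N+:4][NH-:5].CN(C)[C:8]#[N:6]>>CN(C)[c:8]1[nH:5][n:4][cH:1][n:6]1`. The step drawn here, read from left to right, is a 1,3-dipolar cycloaddition of a nitrile imine to a nitrile.

What is the first molecule? The nitrile imine `[CH:1]#[N+:4][NH-:5]` is a chain of three atoms: C1, N4, N5. C1 carries one hydrogen and is joined to N4 by a triple bond. N4 carries the formal positive charge and no group of its own, and a single bond joins it to N5. N5 carries one hydrogen and the formal negative charge.

What is the second molecule? The nitrile `CN(C)[C:8]#[N:6]` has N6 at its end, joined to C8 by a triple bond and bearing nothing else. C8 bears a dimethylamino group: an unlabelled nitrogen with two methyl groups, attached directly to the nitrile carbon. Among the five reacting atoms, this is the one substituent other than hydrogen.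

Which bonds form? Two new bonds appear, both between the partners. C1-N6 forms, joining the carbon end of the nitrile imine to the nitrogen of the nitrile. N5-C8 forms, joining the nitrogen end of the nitrile imine to the carbon of the nitrile.

What happens to the bonds already present? No bond breaks as drawn. C1-N4 and N6-C8, each drawn triple in the reactants, stand as ring bonds in the product. N4-N5 joins the same two atoms on both sides of the reaction.

What is the product? The molecule `CN(C)[c:8]1[nH:5][n:4][cH:1][n:6]1` is a triazole, with three nitrogens and two carbons in its five-membered ring. Going round, the ring runs C8, N5, N4, C1, N6. The hydrogen on N5 stays there, and so does the hydrogen on C1. The dimethylamino group stays on C8 and is now a substituent of the ring. N4 and N6 carry neither hydrogen nor any group, and the product is drawn without formal charges.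

How far along the path from reactants to product does the saddle point of this step lie, and where does that stand among its like?

How far a bond has come means the share that it has made of its change in Wiberg bond order between the path's two ends; energies are electronic, at B3LYP-D3(BJ)/def2-SVP, in the gas phase, counted from the complex of the two partners. The barrier comes to 12.9 kcal/mol, the reaction energy to -76.5 kcal/mol. The saddle point has C1-N6 at 1.94 Å (bond order 0.39) and N5-C8 at 2.69 Å (bond order 0.09).

18%: so far, on the mean, the two forming bonds have come at the saddle point; over 47 steps of the class, computed alike, the median is 17%, and the middle eight tenths run from 15% to 18%: this step lies at the upper edge of that span, within a point of its end. Halved at the median of their reaction energies, -78.0 kcal/mol, these steps show a median of 17% at the saddle points of the more downhill half and of 17% in the other half: within a point of each other: in this class the two halves do not part; this step is of the less downhill half. Beside two other classes computed alike, from the most downhill on, each with its median reaction energy and the median of how far the bonds have come at its saddle points: this step's class, 47 steps: -78.0 kcal/mol, 17%; a transfer of two hydrogens from an amine borane to a carbonyl group, 151 steps: -16.4 kcal/mol, 38%; a [2+2] cycloreversion of a 4-alkylidene beta-lactone to two ketenes, 53 steps: +24.5 kcal/mol, 57%. In this step's class the bonds have come within 2 points of the class's median in eight of ten or more of the steps: so much to allow for on a next step of the class.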